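Reading `[BH3-:8][NH3+:9].COC(OC)[C:3](C)=[O:7]>>[BH2:8][NH2:9].COC(OC)[C@H:3](C)[OH:7]`, the bonds to make are H9-O7 and H8-C3, and the bonds to break are H9-N9 and B8-H8. As drawn, from left to right, this step is a transfer of two hydrogens from an amine borane to a carbonyl group. The amine borane is `[BH3-:8][NH3+:9]`: one boron, B8, bonded to one nitrogen, N9, with three hydrogens on each. As drawn it has a formal minus charge on B8 and a formal plus charge on N9, and the molecule as a whole is neutral. Of the three hydrogens on N9, H9 is the one that leaves; of the three on B8, H8 is the one that leaves. The other two on each atom stay in place. The carbonyl partner is `COC(OC)[C:3](C)=[O:7]`, a ketone. Its carbonyl carbon C3 bears O7 through the double bond, a methyl group, and a carbon that carries one hydrogen and two methoxy groups. Neither the methyl group nor the methoxy groups hold a labelled reacting atom, so they stand unchanged on both sides of the arrow. H9 passes from nitrogen to oxygen, and H8 passes from boron to carbon. In the alcohol `COC(OC)[C@H:3](C)[OH:7]`, C3-O7 drops to a single bond, O7 bears the former H9 as a hydroxyl group, and C3 bears the former H8. C3 now has four different substituents and is drawn as a stereocentre. The boron product `[BH2:8][NH2:9]` has two hydrogens on B8, two on N9, and no formal charge on either atom. Geometries from B3LYP-D3(BJ)/def2-SVP; on them electronic energies in the gas phase, barriers from the complex of the two partners. The barriers here count from the complex to which the two molecules first bind: at B3LYP-D3(BJ)/def2-SVP it lies 15.4 kcal/mol below them, and from them the barrier would read -3.3 kcal/mol, a negative number. Keep basis-set superposition in mind: with a double-zeta basis, partners that sit close use each other's basis functions, so the complex and the saddle point both come out a few kcal/mol too low relative to the separated molecules. The barrier of this step: 12.1 kcal/mol at B3LYP-D3(BJ)/def2-SVP; 13.7 kcal/mol at B3LYP-D3(BJ)/def2-TZVP; the move, +1.6 kcal/mol. Among the 155 steps of its class computed alike the median move is +1.4 kcal/mol; between +0.7 kcal/mol and +1.9 kcal/mol lie eight of ten: this step lies inside that span. The barrier at B3LYP-D3(BJ)/def2-SVP with the class's median added came within 0.7 kcal/mol of the barrier at B3LYP-D3(BJ)/def2-TZVP in eight of ten or more of these steps: allow for as much on a next step of the class. This step's own sum, 13.5 kcal/mol, misses its barrier at B3LYP-D3(BJ)/def2-TZVP by 0.2 kcal/mol: within the allowance; with nothing added the two barriers lie 1.6 kcal/mol apart; this step is itself among the 155 steps counted.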